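On the drawn reactant `C=[C:6]([CH:1]=O)[CH3:7]`, the alkene carbon C6 carries three groups: a terminal methylene joined by a double bond, the formyl carbon C1 with its oxygen and its single hydrogen, and the methyl carbon C7, one of whose hydrogens is named H7. The reaction as drawn is `C=[C:6]([CH:1]=O)[CH3:7]>>C=[C:6]=[CH2:7].O=[CH2:1]`. The steps classed with this one are steps that start from one molecule, taken from two public data sets and computed anew; they share one pattern of bonds with it: a carbon-hydrogen bond forms, a carbon-carbon bond breaks, a carbon-hydrogen bond breaks and a carbon-carbon single bond becomes a double bond. The sorting looks at the changing bonds and at which of them share an atom, at nothing beyond in the molecule; the members hold up to 10 non-hydrogen atoms. The reactant is methacrolein, and this one molecule comes apart into two, allene and formaldehyde. In the reactant, H7 and C1 are linked through C7 and C6. Two bonds break: C7-H7 is lost from the methyl group, and C6-C1 breaks, which parts the formyl carbon from the alkene carbon. One bond forms: C1-H7, which places the methyl hydrogen on the formyl carbon. C7-C6, a single bond as drawn, rises to a double bond. At the saddle point the reacting atoms C1, C6, C7 and H7 form a ring of four atoms. In allene, C6 now bears two double bonds, one to C7 and one to the terminal methylene carbon, and C7 bears two hydrogens. In formaldehyde, C1 now bears the former H7 beside its original hydrogen and its oxygen. On geometries from B3LYP-D3(BJ)/def2-SVP throughout: electronic energies in the gas phase, with barriers from the minimum at the reactant end of the path. -0.1 kcal/mol: by so much this step's barrier moves from B3LYP/def2-SVP, 94.1 kcal/mol, to B3LYP-D3(BJ)/def2-SVP, 94.0 kcal/mol. The 309 steps of its class computed alike show -0.2 kcal/mol in the median for that change, eight of ten between -0.6 kcal/mol and +0.3 kcal/mol: this step lies inside that span. The class's median move is small, -0.2 kcal/mol, so it is the allowance that counts; the barrier at B3LYP-D3(BJ)/def2-SVP of a next step computed alike is estimated by its barrier at B3LYP/def2-SVP with the class's median added, give or take 0.5 kcal/mol: it held in eight of ten or more of these steps. With nothing added this step's barriers at B3LYP/def2-SVP and at B3LYP-D3(BJ)/def2-SVP lie 0.1 kcal/mol apart; the class's median added gives a sum of 93.9 kcal/mol, 0.1 kcal/mol away: within the allowance. This step is one of the 309 steps counted.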